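What does it take to carry one hydrogen across and join one oxygen to carbon between these two molecules? Start from the drawing: `C[N:4]=[C:1]=[N:5]c1ncco1.C[C:9](=[O:10])[OH:8]>>C/[N:4]=[C:1](/[NH:5]c1ncco1)[O:10][C:9](C)=[O:8]`. The step drawn here, read from left to right, is an addition of a carboxylic acid to a carbodiimide over a ring of six, giving the O-acylisourea. Partner A is `C[N:4]=[C:1]=[N:5]c1ncco1`, which bears C1, N4 and N5, and partner B is `C[C:9](=[O:10])[OH:8]`, which bears H8, O8, C9 and O10.

Go through the atoms. C1 stands in the middle, double-bonded to N4 and to N5. N4 bears a methyl group, and N5 bears a five-membered ring that holds one oxygen and one nitrogen. In partner B, C9 bears a methyl group, a double bond to O10 and a single bond to O8, and O8 carries H8. What has to happen? N5-H8 forms, C1-O10 forms, and O8-H8 breaks. C9-O8 rises to a double bond, while O10-C9 and N5-C1 each drop to a single bond. O10 is the oxygen that joins C1; O8 is the oxygen that gives up H8.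

So what does the transition state look like? The optimised structure has N5-H8 at 1.28 Å and C1-O10 at 1.89 Å and O8-H8 at 1.20 Å at the transition state. Charges are IAO charges and bond orders are Wiberg bond orders in the IAO basis, at B3LYP-D3(BJ)/def2-SVP. How far has each bond come? N5-H8 has made 47% of its change in bond order at the transition state, and O8-H8 has made 46% of its change in bond order. C1-O10 has made 40% of its change in bond order. Where does that place the saddle point? On average the three forming and breaking bonds stand at 44% of their change in bond order, and the saddle point is central.

Does the hydrogen pass from O8 to N5 as one motion? Along the path N5-H8 and O8-H8 change together, and along the path the bonds change in one stage. The saddle point has a single imaginary frequency of 1020i cm-1. Which bonds carry that motion? N5-H8 makes up 50% of the stretching of the three forming and breaking bonds in the imaginary mode, O8-H8 makes up 49% of the stretching of the three forming and breaking bonds in the imaginary mode, and C1-O10 makes up 2% of the stretching of the three forming and breaking bonds in the imaginary mode.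

Now for the climb. Here the level is ωB97M-V/def2-TZVP//B3LYP-D3(BJ)/def2-SVP in the gas phase, energies are told in free energy (harmonic, 1 M) and a barrier is measured from the complex of the two partners, save where something else is named. The calculation gives a 17.3 kcal/mol barrier above the complex of the two partners, in free energy (harmonic, 1 M) at ωB97M-V/def2-TZVP//B3LYP-D3(BJ)/def2-SVP in the gas phase. What does it cost to bend each partner into shape? The 25.6 kcal/mol of electronic energy to distort partner A, the 23.2 kcal/mol of electronic energy to distort partner B and the electronic interaction energy of -44.4 kcal/mol between them add up to the barrier of 4.4 kcal/mol in electronic energy above the separated molecules at B3LYP-D3(BJ)/def2-SVP in the gas phase. And where does the step end? It closes with a reaction energy of -1.3 kcal/mol between the minima at the two ends of the path, in free energy (harmonic, 1 M) at ωB97M-V/def2-TZVP//B3LYP-D3(BJ)/def2-SVP in the gas phase.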